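Which groups sit on or next to the reacting atoms? The step as drawn is `CO[C:2]1=[C:1](C(F)(F)F)[CH2:5][S:9](=O)(=O)[CH2:4]1>>CO[C:2]([C:1](C(F)(F)F)=[CH2:5])=[CH2:4].O=[S:9]=O`. The ring has five atoms: S9, C4, C2, C1 and C5. S9 carries two oxygen atoms and is bonded to the methylene ends C4 and C5. The methoxy group sits on C2, next to C4, and the trifluoromethyl group sits on C1, next to C5. Neither group stands on a carbon bonded to sulfur. What must change? The bonds C4-S9 and C5-S9 break, C1-C2 drops to a single bond, and C1-C5 and C2-C4 each rise to a double bond.

As drawn, from left to right, this step is a cheletropic loss of sulfur dioxide from a 3-sulfolene to a diene.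

The forecaster reasoned that both groups would leave the breaking of the carbon-sulfur bonds essentially unaided. It expected a barrier close to that of the unsubstituted ring. The forecaster also reasoned that losing two carbon-sulfur bonds would cost more than the new pi bonding and the release of sulfur dioxide would repay, and that the products would lie above the reactant.

One saddle point can carry several correct numbers called the barrier. Which one is meant here? What follows is electronic energy at ωB97M-V/def2-TZVP on geometries from B3LYP-D3(BJ)/def2-SVP in the gas phase wherever nothing else is named, with each barrier counted from the reactant at its lowest located minimum.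

How high is the saddle point on that convention? The calculation gives a barrier in electronic energy above the reactant at its lowest located minimum at ωB97M-V/def2-TZVP//B3LYP-D3(BJ)/def2-SVP in the gas phase that comes to 31.4 kcal/mol. The blind forecast of 34.0 kcal/mol for the barrier in electronic energy above the reactant at its lowest located minimum at ωB97M-V/def2-TZVP//B3LYP-D3(BJ)/def2-SVP in the gas phase lies 2.6 kcal/mol over the calculated value.

That number leaves out vibration entirely. What does the zero-point correction do? Here one finds a barrier in electronic energy with zero-point energy above the reactant at its lowest located minimum at ωB97M-V/def2-TZVP//B3LYP-D3(BJ)/def2-SVP in the gas phase that comes to 29.8 kcal/mol. The enthalpy of activation is the difference in heat content between the saddle point and the reactant at constant pressure. For this step the calculation arrives at a barrier in enthalpy above the reactant at its lowest located minimum at ωB97M-V/def2-TZVP//B3LYP-D3(BJ)/def2-SVP in the gas phase that comes to 29.8 kcal/mol. What of the free energy? The computed value is a barrier in free energy (harmonic, 1 atm) above the reactant at its lowest located minimum at ωB97M-V/def2-TZVP//B3LYP-D3(BJ)/def2-SVP in the gas phase that comes to 30.2 kcal/mol. Does the treatment of the lowest vibrational modes matter? That treatment brings a barrier in free energy (low modes after Grimme, 1 atm) above the reactant at its lowest located minimum at ωB97M-V/def2-TZVP//B3LYP-D3(BJ)/def2-SVP in the gas phase that comes to 29.9 kcal/mol. And the standard state? The series closes with a barrier in free energy (harmonic, 1 M) above the reactant at its lowest located minimum at ωB97M-V/def2-TZVP//B3LYP-D3(BJ)/def2-SVP in the gas phase that comes to 30.2 kcal/mol and a barrier in free energy (low modes after Grimme, 1 M) above the reactant at its lowest located minimum at ωB97M-V/def2-TZVP//B3LYP-D3(BJ)/def2-SVP in the gas phase that comes to 29.9 kcal/mol.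

All of this rests on one method for the energies. What do other methods give on the very same structures? On the geometries optimised at B3LYP-D3(BJ)/def2-SVP, the saddle point's and those of the minima on both sides, the barrier in electronic energy above the reactant at its lowest located minimum in the gas phase comes to 17.8 kcal/mol at B3LYP-D3(BJ)/def2-SVP, 20.2 kcal/mol at B3LYP-D3(BJ)/6-31G(d), 27.1 kcal/mol at ωB97X-D/6-311+G(d,p) and 31.4 kcal/mol at ωB97M-V/def2-TZVP. How far does each move from the method that made the geometries? Going from B3LYP-D3(BJ)/def2-SVP to B3LYP-D3(BJ)/6-31G(d)//B3LYP-D3(BJ)/def2-SVP, in electronic energy in the gas phase, raises the barrier, counted from the reactant at its lowest located minimum, by 2.4 kcal/mol; going from B3LYP-D3(BJ)/def2-SVP to ωB97X-D/6-311+G(d,p)//B3LYP-D3(BJ)/def2-SVP, in electronic energy in the gas phase, raises the barrier, counted from the reactant at its lowest located minimum, by 9.3 kcal/mol.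

Where does the step lead? The calculation places a reaction energy of 9.7 kcal/mol in electronic energy between the minima at the two ends of the path at ωB97M-V/def2-TZVP//B3LYP-D3(BJ)/def2-SVP in the gas phase, beside a reaction energy of -3.6 kcal/mol in electronic energy between the minima at the two ends of the path at B3LYP-D3(BJ)/def2-SVP in the gas phase. And once the two products have parted and relaxed? That leaves a reaction energy of 12.8 kcal/mol in electronic energy between the separate, relaxed molecules of the two sides at ωB97M-V/def2-TZVP//B3LYP-D3(BJ)/def2-SVP in the gas phase. The blind forecast of 6.0 kcal/mol for the reaction energy in electronic energy between the separate, relaxed molecules of the two sides at ωB97M-V/def2-TZVP//B3LYP-D3(BJ)/def2-SVP in the gas phase lies 6.8 kcal/mol under the calculated value.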